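How much does the barrier of this step depend on the calculation behind it, and what do I allow for on a next step of its kind?

Start with the groups at the reacting atoms, and look at the reaction as drawn: `CN(C)C(=O)[CH:3]=[N+:2]=[N-:1].C[C:6]1=[CH:4]C1>>CN(C)C(=O)[C@@H:3]1[N:2]=[N:1][C@@:6]2(C)C[C@@H:4]12`. The step drawn here, read from left to right, is a 1,3-dipolar cycloaddition of a diazo compound to an alkene.

Take the diazo compound, `CN(C)C(=O)[CH:3]=[N+:2]=[N-:1]`. C3 bears a hydrogen and the dimethylamide group, whose carbonyl carbon is bonded directly to C3. C3 is double-bonded to N2, N2 is double-bonded to the terminal N1, and the formal charges are drawn as plus on N2 and minus on N1. The alkene partner is `C[C:6]1=[CH:4]C1`, a cyclopropene. Its double bond joins C6 to C4 inside a three-membered ring, and the third member of that ring is a methylene carbon. C6 carries a methyl group, and C4 carries a hydrogen.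

Now the bonds. Two bonds form: C3-C4 is a new bond, and N1-C6 is a new bond. C3-N2 drops to a single bond, and C4-C6 drops to a single bond. The link N2-N1 is drawn double on both sides of the arrow, and the product carries no formal charges on N1 and N2.

The product, `CN(C)C(=O)[C@@H:3]1[N:2]=[N:1][C@@:6]2(C)C[C@@H:4]12`, has a new five-membered ring made of C3, N2, N1, C6 and C4, fused to the three-membered ring at C4-C6. In it C3 bears the hydrogen and the dimethylamide group, C6 the methyl group and C4 the hydrogen, and all three carbons are drawn as stereocentres with a defined configuration.

Electronic energies in the gas phase, barriers from the separated molecules; both levels on geometries from B3LYP-D3(BJ)/def2-SVP. -1.5 kcal/mol: by so much this step's barrier moves from M06-2X/def2-TZVP, 17.8 kcal/mol, to ωB97M-V/def2-TZVP, 16.3 kcal/mol. The class's own record, 633 steps computed alike: a median move of -1.5 kcal/mol, eight of ten from -2.0 kcal/mol to -0.9 kcal/mol: this step lies inside that span. For a next step of this class computed alike: add the class's median to the barrier at M06-2X/def2-TZVP and allow for 0.6 kcal/mol: so near the sum came to the barrier at ωB97M-V/def2-TZVP in eight of ten or more of these steps. Held against this step: the sum, 16.3 kcal/mol, lies 0.0 kcal/mol from the barrier at ωB97M-V/def2-TZVP, 16.3 kcal/mol: inside the allowance.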